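We start from what is on the board: `CC(=O)N1[CH2:6][CH:4]=[C:7](c2ccc(Cl)cc2)[CH2:1]1>>CC(=O)n1[cH:6][cH:4][c:7](-c2ccc(Cl)cc2)[cH:1]1.[H][H]`. The ring nitrogen carries an acetyl group and is flanked by C1 and C6. C1 holds the hydrogen H1 and C6 holds the hydrogen H6, the two atoms we follow. Between those two carbons lie C4 and C7, joined by the ring's double bond, and C7 bears the chlorophenyl group, right next to C1.

As drawn, from left to right, this step is a loss of dihydrogen from a five-membered ring (a 1,4-elimination across the ring).

Reading the drawing atom by atom, we see that H6-H1 forms while H6-C6 and C1-H1 break. C6-C4 and C7-C1 each rise to a double bond, and C4-C7 drops to a single bond.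

How high should that climb be, seen from the structures alone? The forecaster reasoned that the two hydrogens of a five-membered ring would stand apart from each other. The forecaster argued that the ring would have to pucker and that both carbon-hydrogen bonds would have to stretch before the new bond had developed much. The forecaster judged that breaking two strong carbon-hydrogen bonds at once would make the climb costly. For the far end of the step, the forecaster reasoned that trading two carbon-hydrogen bonds for one hydrogen-hydrogen bond would be costly. The forecaster thought that the aromatic ring would repay this only in part, and that the acetyl group on nitrogen would trim the repayment. The products were thus expected to lie above the reactant.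

Now we need energies, and the level is ωB97M-V/def2-TZVP//B3LYP-D3(BJ)/def2-SVP in the gas phase, the energies are given in electronic energy and a barrier is counted from the reactant at its lowest located minimum, unless something else is named. For the saddle point of this step, the calculation finds a 60.8 kcal/mol barrier at ωB97M-V/def2-TZVP//B3LYP-D3(BJ)/def2-SVP in the gas phase, in electronic energy, above the reactant at its lowest located minimum.

The blind forecast of 60.0 kcal/mol for the barrier in electronic energy above the reactant at its lowest located minimum at ωB97M-V/def2-TZVP//B3LYP-D3(BJ)/def2-SVP in the gas phase turned out 0.8 kcal/mol too low, which counts as a hit.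

We can also ask where the count begins. A second starting point gives a 60.8 kcal/mol barrier at ωB97M-V/def2-TZVP//B3LYP-D3(BJ)/def2-SVP in the gas phase, in electronic energy, above the minimum at the reactant end of the path.

Next we turn to the level of theory. Keeping the structures of the saddle point and of the minima on both sides as B3LYP-D3(BJ)/def2-SVP gave them, the barrier in electronic energy above the reactant at its lowest located minimum in the gas phase is 58.1 kcal/mol at B3LYP-D3(BJ)/def2-SVP, 62.3 kcal/mol at ωB97X-D/def2-SVP, 62.6 kcal/mol at ωB97X-D/def2-TZVP and 60.8 kcal/mol at ωB97M-V/def2-TZVP. We can read that series as shifts as well. Set against B3LYP-D3(BJ)/def2-SVP, ωB97X-D/def2-SVP//B3LYP-D3(BJ)/def2-SVP raises the barrier, counted from the reactant at its lowest located minimum, by 4.2 kcal/mol; both barriers are in electronic energy in the gas phase. Set against B3LYP-D3(BJ)/def2-SVP, ωB97X-D/def2-TZVP//B3LYP-D3(BJ)/def2-SVP raises the barrier, counted from the reactant at its lowest located minimum, by 4.5 kcal/mol; both barriers are in electronic energy in the gas phase.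

Last on our list are the continuum models around the molecule. Going from the gas phase to the SMD (solvation model based on density) continuum model of acetonitrile at B3LYP-D3(BJ)/def2-SVP, in electronic energy, moves the barrier, counted from the reactant at its lowest located minimum, by 0.6 kcal/mol: the two values count as about the same. Going from the gas phase to a conductor-like polarizable continuum model of toluene at B3LYP-D3(BJ)/def2-SVP, in electronic energy, moves the barrier, counted from the reactant at its lowest located minimum, by 0.5 kcal/mol: the two values count as about the same. Going from the gas phase to the SMD (solvation model based on density) continuum model of toluene at B3LYP-D3(BJ)/def2-SVP, in electronic energy, moves the barrier, counted from the reactant at its lowest located minimum, by 0.4 kcal/mol: the two values count as about the same.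

That leaves the place where the step leads. The step ends at a reaction energy of 16.3 kcal/mol at ωB97M-V/def2-TZVP//B3LYP-D3(BJ)/def2-SVP in the gas phase, in electronic energy, between the minima at the two ends of the path. The same step carries a reaction energy of 15.0 kcal/mol at B3LYP-D3(BJ)/def2-SVP in the gas phase, in electronic energy, between the minima at the two ends of the path. It also carries a reaction energy of 17.5 kcal/mol at ωB97M-V/def2-TZVP//B3LYP-D3(BJ)/def2-SVP in the gas phase, in electronic energy, between the separate, relaxed molecules of the two sides. The blind forecast of 10.0 kcal/mol for the reaction energy in electronic energy between the separate, relaxed molecules of the two sides at ωB97M-V/def2-TZVP//B3LYP-D3(BJ)/def2-SVP in the gas phase turned out 7.5 kcal/mol too low.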